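`C[C@@H:4]1[CH:7]=[C:8](Cl)[CH2:6][S:1]1(=O)=O`

What does one halogen on C8 do to the loss of sulfur dioxide from this ring? I begin with the two structures. The chloro member is `C[C@@H]1C=C(Cl)CS1(=O)=O`. The fluoro member is `C[C@@H]1C=C(F)CS1(=O)=O`. Nothing else differs. The drawn ring has five atoms. I write out the chloro reaction: `C[C@@H:4]1[CH:7]=[C:8](Cl)[CH2:6][S:1]1(=O)=O>>C/[CH:4]=[CH:7]/[C:8](Cl)=[CH2:6].O=[S:1]=O`. The fluoro reaction runs the same way: `C[C@@H:4]1[CH:7]=[C:8](F)[CH2:6][S:1]1(=O)=O>>C/[CH:4]=[CH:7]/[C:8](F)=[CH2:6].O=[S:1]=O`.

Now I read the bonds. C4-S1 breaks and C6-S1 breaks in the same step. C4-C7 rises to a double bond. C8-C6 rises to a double bond. C7-C8 drops to a single bond. The diene stays behind, with the halogen still on C8.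

Where does the change sit? C8 holds neither breaking bond. It stands next to C6, one end of a breaking bond. C7 lies between C8 and C4, the other end. So I have four questions. Does the barrier move? Do the breaking bonds differ between the members? Does C6 register the swap? Where does the step end?

I take the barrier now. Energies are given in electronic energy at ωB97M-V/def2-TZVP//B3LYP-D3(BJ)/def2-SVP in the gas phase, unless something else is named, and a barrier is counted from the reactant at its lowest located minimum. For the swap of fluorine for chlorine, from the fluoro member to the chloro member the barrier in electronic energy above the reactant at its lowest located minimum at ωB97M-V/def2-TZVP//B3LYP-D3(BJ)/def2-SVP in the gas phase goes up by 1.2 kcal/mol, from 31.2 kcal/mol to 32.4 kcal/mol.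

Next I go to the saddle points. Charges are IAO charges and bond orders are Wiberg bond orders in the IAO basis, at B3LYP-D3(BJ)/def2-SVP. The transition state is central in both members. I ask about C6-S1 now, the bond on the neighbour of C8, and then about C4-S1. C6-S1 at the transition state of the chloro member, 2.16 Å, is shorter than C4-S1, 2.44 Å. C4-S1 at the transition state of the fluoro member, 2.41 Å, is longer than C6-S1, 2.17 Å. I set the members side by side: the two members are about the same in the C4-S1 distance, the C6-S1 distance, the charge on C4 and the charge on S1, all at the transition state.

What charge does C6 carry? The charge on C6 at the transition state of the fluoro member, -0.40 e, is more negative than that at the transition state of the chloro member, -0.37 e.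

I move to the end of the step, with the diene and sulfur dioxide apart. There, the reaction energy in electronic energy between the separate, relaxed molecules of the two sides at ωB97M-V/def2-TZVP//B3LYP-D3(BJ)/def2-SVP in the gas phase for the fluoro member, 13.1 kcal/mol, is lower than that for the chloro member, 14.9 kcal/mol.

I read the barrier once more. I find a barrier for the fluoro member of 18.2 kcal/mol in electronic energy above the reactant at its lowest located minimum at B3LYP-D3(BJ)/def2-SVP in the gas phase. Beside it stands a barrier for the chloro member of 19.2 kcal/mol in electronic energy above the reactant at its lowest located minimum at B3LYP-D3(BJ)/def2-SVP in the gas phase.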